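What could the forecaster see, and what was hidden? It had the drawn structures, the list of bonds that change, and the question asked. It had no length, no bond order and no energy. The reactants are the aldehyde `C[CH:4]=[O:8]` and the diimine `[H]/N=[C:2](C)\[C:6](C)=N\[H]`, and the product is the single molecule `[H]/N=[C:2](/C)[CH:4](C)[O:8]/[C:6](C)=N/[H]`. Read off the drawings, C2-C6 breaks, C2-C4 forms and C6-O8 forms, and C4-O8 drops to a single bond. The reacting atoms make a ring of four atoms at the transition state.

What has to be known to guess a barrier from that alone? The forecaster reasoned that a four-centre exchange of this kind has no helpful cyclic orbital arrangement. It reasoned that the overlap in so small a ring would be poor, and it expected a very high barrier on that ground. The forecaster thought that the link between the two imine carbons would be somewhat weaker than an ordinary alkane bond, so that its cleavage should cost a little less. The forecaster judged the methyl groups to moderate the barrier only slightly. The forecaster assumed that the two sides would differ little in energy, and from this it expected a central transition state. In such a transition state the breaking bond should be stretched and the forming carbon-carbon bond should remain long.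

The saddle point and the energies are the RGD1 data set's: electronic energies at B3LYP-D3/TZVP in the gas phase, each side as the set optimised it, each molecule on its own. The set assigned the saddle point to this reaction with a trained classifier and reports no path followed from it at a DFT level. Bond orders (Wiberg, IAO basis) and IAO charges are ours, at B3LYP-D3(BJ)/def2-SVP on the set's geometries.

The question that comes up at once is where the atoms of the ring stand at the saddle point. The optimised structure shows C2-C4 at 2.15 Å at the transition state. On that distance: the forecast of 2.15 Å for C2-C4 is exactly the calculated value and counts as a hit. What of the bond that has to give? Its atoms stand apart, with C2-C6 at 2.05 Å. The forecast of 1.95 Å for C2-C6 is 0.10 Å shorter than the calculated value and counts as a hit. One contact of the ring remains to be asked about. The geometry has C6-O8 at 1.79 Å.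

A length alone does not say how much bonding there is, and the bond orders have to be asked for that. They give C2-C4 with a bond order of 0.34 and C2-C6 with a bond order of 0.39. The carbonyl partner appears as C4-O8 with a bond order of 1.27. How far has each bond come between the reactant picture and the product picture? In shares of the change, C2-C4 has made 36% of its change in bond order at the transition state, and C2-C6 has made 60% of its change in bond order. For the contact to oxygen, C6-O8 has made 43% of its change in bond order. Set side by side, C2-C6 is further along than C2-C4 at the transition state. Over the ring as a whole, the three forming and breaking bonds have made 46% of their change in bond order on average at the transition state. As for where the saddle point lies between the two sides, the blind forecast that the transition state would be central holds: this is a central transition state.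

What remains to be known is the energy. How do the two sides compare? The calculation finds a reaction energy that comes to -17.7 kcal/mol. At this level, the product lies further below the separate reactants than the forecaster assumed. For the way back there is a reverse barrier of 93.5 kcal/mol above the product. And how high is the climb in the forward direction? It comes out as a barrier of 75.8 kcal/mol above the separate reactants. Regarding this height, the blind forecast of 65.0 kcal/mol for the barrier lies 10.8 kcal/mol under the calculated value.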